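Start with the groups on and next to the reacting atoms, as drawn in `Fc1cc(F)cc(/[CH:1]=[CH:3]/[CH2:9][O:6][C:7](C(Cl)(Cl)Cl)=[NH:5])c1>>Fc1cc(F)cc([C@H:1]([NH:5][C:7](C(Cl)(Cl)Cl)=[O:6])[CH:3]=[CH2:9])c1`.

The step drawn here, read from left to right, is a [3,3]-sigmatropic rearrangement of an allylic imidate to an amide (the Overman type).

The molecule on the left is an allylic trichloroacetimidate, and the atoms that take part lie in a row of six, from C1 to N5. C1 is an alkene carbon with one hydrogen and a phenyl ring attached, and that ring carries two fluorines, each meta to C1. C1 is double-bonded to C3, which also bears one hydrogen, and the alkene is drawn trans. C3 is joined to the methylene carbon C9, and C9 is joined to the oxygen O6. O6 is bonded to the imidate carbon C7, which bears a trichloromethyl group and is double-bonded to N5, a nitrogen with one hydrogen.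

The molecule on the right is a trichloroacetamide. C1 bears four different groups here: the difluorophenyl ring, one hydrogen, N5 and C3. It is a stereocentre, and one hand of it is drawn. C3 belongs to a vinyl group, with C9 as its methylene end. N5 is an amide nitrogen, bonded to C1 and C7 and bearing one hydrogen. C7 is the carbonyl carbon, with O6 as its oxygen and the trichloromethyl group beside it.

The new bond is N5-C1, and O6-C9 is lost. C7-O6 rises to a double bond, and N5-C7 drops to a single bond. C9-C3 rises to a double bond, and C3-C1 drops to a single bond.

The geometries come from B3LYP-D3(BJ)/def2-SVP and stay the same at both levels; the comparison is of electronic energies in the gas phase; by reaction energy is meant the difference between the reactant and the product, each at its lowest located minimum.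

This step's reaction energy reads -15.4 kcal/mol at B3LYP-D3(BJ)/def2-SVP and -14.2 kcal/mol at ωB97M-V/def2-TZVP: the reaction energy shifts by +1.2 kcal/mol.

In this class, with 279 steps counted, the shift has a median of +2.6 kcal/mol, eight of ten from +0.6 kcal/mol to +4.7 kcal/mol; among those counted, this step lies inside that span.

With a further step of this class in hand, its reaction energy at B3LYP-D3(BJ)/def2-SVP plus 2.6 kcal/mol stands for the one at ωB97M-V/def2-TZVP, give or take 2.1 kcal/mol (how far the span above reaches from its median); the margin is on the shift between the two levels alone, not on how accurate either level is.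

On this step: -15.4 kcal/mol plus 2.6 kcal/mol gives -12.8 kcal/mol, where ωB97M-V/def2-TZVP gives -14.2 kcal/mol, 1.4 kcal/mol away, inside the margin.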